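`COC(OC)[C@H:9]([CH:1]=[CH2:3])[N+:6](C)(C)[O-:5]`

Both reactants, as drawn, carry the same reacting core. A nitrogen N6 with a formal positive charge holds two methyl groups and an oxygen O5 with a formal negative charge, and its fourth bond goes to the stereogenic carbon C9. C9 also bears a vinyl group, in which C1 is joined by a double bond to the terminal methylene carbon C3. The remaining substituent on C9 is what differs. In one member it is a dimethoxymethyl group, a saturated carbon with two methoxy oxygens, as in `COC(OC)[C@H:9]([CH:1]=[CH2:3])[N+:6](C)(C)[O-:5]`; in the other it is a 3,5-difluorophenyl ring, as in `C[N+:6](C)([C@H:9](c1cc(F)cc(F)c1)[CH:1]=[CH2:3])[O-:5]`.

The reaction of the dimethoxymethyl member is drawn as `COC(OC)[C@H:9]([CH:1]=[CH2:3])[N+:6](C)(C)[O-:5]>>COC(OC)/[CH:9]=[CH:1]/[CH2:3][O:5][N:6](C)C`, and that of the 3,5-difluorophenyl member as `C[N+:6](C)([C@H:9](c1cc(F)cc(F)c1)[CH:1]=[CH2:3])[O-:5]>>C[N:6](C)[O:5][CH2:3]/[CH:1]=[CH:9]/c1cc(F)cc(F)c1`. Reading across the arrow, C3-O5 forms and C9-N6 breaks. C1-C9 rises to a double bond and C3-C1 drops to a single bond. Nitrogen and oxygen stay bonded on both sides of the arrow, and neither formal charge remains in the product. The varied group sits on C9, an atom that loses a bond, and C9 ends up as one carbon of the new double bond.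

The forecaster reasoned that the 3,5-difluorophenyl ring would conjugate with the forming C9-C1 double bond and stabilise the transition state. The forecaster judged that the two meta fluorines would reduce this benefit and leave it in place. The forecaster argued that the saturated dimethoxymethyl carbon could offer no such conjugation and that its two oxygens would destabilise positive character at C9. The forecaster expected the 3,5-difluorophenyl member to have the lower barrier, and it guessed a figure for the gap.

The setting, unless another is named: electronic energy, ωB97M-V/def2-TZVP//B3LYP-D3(BJ)/def2-SVP, the gas phase, with a barrier measured from the reactant at its lowest located minimum. On the ordering of the pair, the blind forecast that the 3,5-difluorophenyl member would have the lower barrier holds: the barrier in electronic energy above the reactant at its lowest located minimum at ωB97M-V/def2-TZVP//B3LYP-D3(BJ)/def2-SVP in the gas phase for the 3,5-difluorophenyl member, 14.4 kcal/mol, is lower than that for the dimethoxymethyl member, 19.9 kcal/mol. The blind forecast of 3.0 kcal/mol for the gap by which the 3,5-difluorophenyl member would lie below the other, both barriers taken in electronic energy above the reactant at its lowest located minimum at ωB97M-V/def2-TZVP//B3LYP-D3(BJ)/def2-SVP in the gas phase, came out 2.5 kcal/mol too small. Stated from one member to the other, the barrier in electronic energy above the reactant at its lowest located minimum at ωB97M-V/def2-TZVP//B3LYP-D3(BJ)/def2-SVP in the gas phase of the 3,5-difluorophenyl member lies 5.5 kcal/mol below that of the dimethoxymethyl member.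

The transition state of each member comes next. The bond orders are of Wiberg's kind, in the IAO basis, at B3LYP-D3(BJ)/def2-SVP. The varied group stands on C9. The bond to ask about there is C9-N6. The share of its change in bond order that C9-N6 has made at the transition state of the dimethoxymethyl member, 58%, is larger than that at the transition state of the 3,5-difluorophenyl member, 38%. In distance, C9-N6 at the transition state of the 3,5-difluorophenyl member, 1.96 Å, is shorter than that bond at the transition state of the dimethoxymethyl member, 2.15 Å.

At the terminal carbon the question is C3-O5. The share of its change in bond order that C3-O5 has made at the transition state of the 3,5-difluorophenyl member, 8%, is smaller than that at the transition state of the dimethoxymethyl member, 26%. C3-O5 at the transition state of the 3,5-difluorophenyl member, 2.69 Å, is longer than that bond at the transition state of the dimethoxymethyl member, 2.27 Å. Inside each saddle point, at the transition state of the dimethoxymethyl member, C9-N6 is further along than C3-O5, and at the transition state of the 3,5-difluorophenyl member, C9-N6 is further along than C3-O5. Placed along the path, the transition state of the dimethoxymethyl member is central, and the transition state of the 3,5-difluorophenyl member is early.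

At the product end of the step, the reaction energy in electronic energy between the reactant and the product, each at its lowest located minimum at ωB97M-V/def2-TZVP//B3LYP-D3(BJ)/def2-SVP in the gas phase for the 3,5-difluorophenyl member, -14.6 kcal/mol, is lower than that for the dimethoxymethyl member, -11.5 kcal/mol. One further pair of barriers comes from the geometry optimisation itself, where the barrier in electronic energy above the reactant at its lowest located minimum at B3LYP-D3(BJ)/def2-SVP in the gas phase for the dimethoxymethyl member, 8.9 kcal/mol, is higher than that for the 3,5-difluorophenyl member, 6.1 kcal/mol.

And the C3-O5 distance at the transition state: does it go along with the barrier in this pair?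

In this pair the lower barrier in electronic energy above the reactant at its lowest located minimum at ωB97M-V/def2-TZVP//B3LYP-D3(BJ)/def2-SVP in the gas phase goes with the longer C3-O5 distance at the transition state.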